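`C[N@+:4](c1ccco1)([CH2:9][C:2]#[CH:7])[O-:3]>>C[N:4](c1ccco1)[O:3][CH:7]=[C:2]=[CH2:9]`

`C[N@+:4](Cc1ccccc1)([CH2:9][C:2]#[CH:7])[O-:3]>>C[N:4](Cc1ccccc1)[O:3][CH:7]=[C:2]=[CH2:9]`

Each of the two reactions drawn here, read from left to right, is a [2,3] shift of propargylamine N-oxides to O-allenyl hydroxylamines.

The single change between the two structures is the group on N4: the 2-furyl member carries a 2-furyl ring there, and the benzyl member carries a benzyl group. Each reactant is a tertiary amine oxide. N4 bears a formal positive charge and is bonded to O3, which bears a formal negative charge, to a methyl group, to the varied group and to C9, the methylene carbon of a propargyl chain. That chain runs from C9 through C2 to the terminal alkyne carbon C7. In both members, C7-O3 forms and C9-N4 breaks in the same step. C2-C9 rises to a double bond, and the triple bond C7-C2 drops to a double bond. The varied group therefore stands on N4, an atom that loses a bond. In the 2-furyl member, the ring carbon next to the ring oxygen of the five-membered ring is bonded directly to N4. In the benzyl member, a methylene carbon stands between N4 and a six-membered benzene ring. Each product is an O-allenyl hydroxylamine: the neutral N4 keeps its methyl and varied groups and is singly bonded to O3, and O3 is bonded to C7 of the allene, whose other end, C9, is a methylene end.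

A barrier means, for both members, the height above the reactant at its lowest located minimum; every barrier below is an electronic energy in the gas phase; at 1.0 kcal/mol or less a gap counts as too close to call; no structure is optimised anew for either level: the geometries are those of B3LYP-D3(BJ)/def2-SVP.

The 2-furyl member comes to a barrier of 10.8 kcal/mol at B3LYP-D3(BJ)/def2-SVP, the benzyl member to one of 17.2 kcal/mol: the two lie 6.4 kcal/mol apart, and the 2-furyl member has the lower barrier.

For the 2-furyl member the barrier at B3LYP-D3(BJ)/def2-TZVP is 12.3 kcal/mol, for the benzyl member it is 19.4 kcal/mol: the two lie 7.1 kcal/mol apart, and the 2-furyl member has the lower barrier.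

The change from B3LYP-D3(BJ)/def2-SVP to B3LYP-D3(BJ)/def2-TZVP moves the 2-furyl member's barrier by +1.5 kcal/mol and the benzyl member's by +2.2 kcal/mol; with its sign, as the benzyl member's barrier less the 2-furyl member's, the gap reads +6.4 kcal/mol and then +7.1 kcal/mol: a move of 0.7 kcal/mol.

Across 46 counted pairs of 36 reactions in this class, the same change of level moves a barrier by 1.7 kcal/mol in the median and a pair's gap by 0.1 kcal/mol, sizes without sign; eight of ten gaps move by 0.3 kcal/mol or less; where the gap is called at B3LYP-D3(BJ)/def2-SVP, in 18 pairs, the order holds at B3LYP-D3(BJ)/def2-TZVP in 14, turns in none and is too close to call in 4; this pair is among those counted.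

As for a further pair of this class, take the gap at B3LYP-D3(BJ)/def2-SVP as the estimate of the gap at B3LYP-D3(BJ)/def2-TZVP, usually to within 0.3 kcal/mol; the barriers themselves move at least twice as far: 1.7 kcal/mol in the median against 0.1 kcal/mol; the 0.3 kcal/mol comes from the spread of the gaps' moves and says nothing of the error of either level.

Here the gap moves by 0.7 kcal/mol, which is beyond the allowance of 0.3 kcal/mol; and the order stands: the lower barrier is the 2-furyl member's at B3LYP-D3(BJ)/def2-SVP and at B3LYP-D3(BJ)/def2-TZVP.

How often such an estimate holds was counted on some computed cases of the class; for further cases it may hold less often.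

Outside that comparison, on the same geometries, the more reliable ωB97M-V/def2-TZVP gives barriers of 21.1 kcal/mol for the 2-furyl member and 26.0 kcal/mol for the benzyl member.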